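Let us begin with what is on the board. We have `CN(C)C(=O)[CH2:6][CH2:7][N+:1](C)(C)[O-:5]` and `C[N+:1](C)([O-:5])[CH2:7][CH2:6]C(=O)C(F)(F)F`. In each, N1 carries a formal positive charge, two methyl groups and the oxygen O5 with its formal negative charge. N1 is bonded to the methylene carbon C7, C7 is bonded to C6, and C6 holds the hydrogen H6. C6 also bears a carbonyl group, and that is the one place where the two molecules differ: a dimethylcarbamoyl group in one, a trifluoroacetyl group in the other. The varied group therefore sits directly on C6, an atom that gives up H6, and next to C7, an atom that gives up N1. Written out for the dimethylcarbamoyl member, the step is `CN(C)C(=O)[CH2:6][CH2:7][N+:1](C)(C)[O-:5]>>CN(C)C(=O)[CH:6]=[CH2:7].C[N:1](C)[OH:5]`. Reading the drawing, H6-O5 forms, H6-C6 breaks, C7-N1 breaks and C6-C7 rises to a double bond.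

The forecaster reasoned that H6 would leave with some proton character. It pictured negative charge gathering on C6. A group able to carry that charge should bring the barrier down. The forecaster judged the trifluoroacetyl group a far stronger acceptor, with its trifluoromethyl group pulling on the carbonyl carbon. The forecaster pictured the amide nitrogen of the dimethylcarbamoyl group feeding its lone pair into the carbonyl and blunting it. The trifluoroacetyl member should therefore have the lower barrier. The forecaster reasoned that the gap would stay under a full acidity difference, since the hydrogen transfer would be only partly advanced.

Barriers are counted from the reactant at its lowest located minimum; unless something else is named they are given in electronic energy, in the gas phase, at ωB97M-V/def2-TZVP//B3LYP-D3(BJ)/def2-SVP. The blind forecast that the trifluoroacetyl member would have the lower barrier holds: the barrier in electronic energy above the reactant at its lowest located minimum at ωB97M-V/def2-TZVP//B3LYP-D3(BJ)/def2-SVP in the gas phase for the trifluoroacetyl member, 11.8 kcal/mol, is lower than that for the dimethylcarbamoyl member, 16.5 kcal/mol. On the size of the separation, the blind forecast of 4.0 kcal/mol for the gap by which the trifluoroacetyl member would lie below the other, both barriers taken in electronic energy above the reactant at its lowest located minimum at ωB97M-V/def2-TZVP//B3LYP-D3(BJ)/def2-SVP in the gas phase, came out 0.7 kcal/mol too small, which counts as a hit. Setting the two members side by side, the barrier in electronic energy above the reactant at its lowest located minimum at ωB97M-V/def2-TZVP//B3LYP-D3(BJ)/def2-SVP in the gas phase of the dimethylcarbamoyl member lies 4.7 kcal/mol above that of the trifluoroacetyl member.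

We turn to the two transition states. Charges are IAO charges and bond orders are Wiberg bond orders in the IAO basis, at B3LYP-D3(BJ)/def2-SVP. The varied group stands on C6. Our next question is the H6-C6 bond. H6-C6 at the transition state of the trifluoroacetyl member, 1.36 Å, is shorter than that bond at the transition state of the dimethylcarbamoyl member, 1.48 Å. The hydrogen is travelling to the oxygen, and there H6-O5 at the transition state of the dimethylcarbamoyl member, 1.17 Å, is shorter than that bond at the transition state of the trifluoroacetyl member, 1.26 Å. Then we look at the bond that ties C7 to N1. C7-N1 at the transition state of the trifluoroacetyl member, 1.62 Å, is shorter than that bond at the transition state of the dimethylcarbamoyl member, 1.69 Å.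

What do the reacting atoms carry? The charge on C6 at the transition state of the dimethylcarbamoyl member, -0.43 e, is more negative than that at the transition state of the trifluoroacetyl member, -0.40 e, and the two members are about the same in the charge on H6 and the charge on C7, all at the transition state.

How evenly do the bonds change within each member? H6-C6 and H6-O5 are about equally far along at the transition state of the dimethylcarbamoyl member, and at the transition state of the dimethylcarbamoyl member, H6-O5 is further along than C7-N1. H6-C6 and H6-O5 are about equally far along at the transition state of the trifluoroacetyl member, and at the transition state of the trifluoroacetyl member, C7-N1 is less advanced than H6-O5. Placing each saddle point along its path, the transition state of the dimethylcarbamoyl member is central, and the transition state of the trifluoroacetyl member is early. At the product end of the step, the reaction energy in electronic energy between the separate, relaxed molecules of the two sides at ωB97M-V/def2-TZVP//B3LYP-D3(BJ)/def2-SVP in the gas phase for the trifluoroacetyl member, 12.1 kcal/mol, and that for the dimethylcarbamoyl member, 11.4 kcal/mol, are about the same.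

Does the H6-O5 distance at the transition state go along with the barrier in this pair?

In this pair the lower barrier in electronic energy above the reactant at its lowest located minimum at ωB97M-V/def2-TZVP//B3LYP-D3(BJ)/def2-SVP in the gas phase goes with the longer H6-O5 distance at the transition state.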